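The ring in which the bonds change can be read off the drawn reaction: `CS(=O)(=O)[N:5]=[N+:9]=[N-:8].C1CC([CH:2]=[CH2:4])C1>>CS(=O)(=O)[N:5]1[N:9]=[N:8][CH2:4][C@@H:2]1C1CCC1`. Its atoms, in order around it, are N5, N9, N8, C4 and C2, five in all. The step drawn here, read from left to right, is a 1,3-dipolar cycloaddition of an azide to an alkene.

What do the structures themselves tell? N5 carries the sulfonyl group, N8 is the far end of the azide chain, and N9 stands between them. On the alkene, C2 carries the cyclobutyl ring and C4 is the methylene end. N5-C2 closes as a new bond, and N8-C4 closes as the other. N5-N9 drops to a single bond, and C2-C4 drops to a single bond. The product ring has five members, with N9 double-bonded to N8.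

The drawing ends there: it names bonds and carries no energy. What has to be known before any barrier for this step is believed? How high is the saddle point, and above what? Which kind of energy is meant, and which method? If the method changes while the geometries stay put, what becomes of the number? And where does the path end?

For any height, the terms come first: unless something else is named, barriers are counted from the separated molecules and given in electronic energy, in the gas phase, at ωB97M-V/def2-TZVP//B3LYP-D3(BJ)/def2-SVP. The saddle point carries an 18.4 kcal/mol barrier in electronic energy above the separated molecules at ωB97M-V/def2-TZVP//B3LYP-D3(BJ)/def2-SVP in the gas phase.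

One method gives one number, so what do the others give on those same structures? Across the methods at hand, the barrier in electronic energy above the separated molecules in the gas phase, always with the saddle point and the minima on both sides as optimised at B3LYP-D3(BJ)/def2-SVP, comes to 10.7 kcal/mol at B3LYP-D3(BJ)/def2-SVP, 9.8 kcal/mol at B3LYP-D3(BJ)/6-31G(d), 16.8 kcal/mol at M06-2X/6-311+G(d,p) and 18.4 kcal/mol at ωB97M-V/def2-TZVP.

How far does each stand from the method that produced the geometries? Take them in turn. For the first, set against B3LYP-D3(BJ)/def2-SVP, B3LYP-D3(BJ)/6-31G(d)//B3LYP-D3(BJ)/def2-SVP moves the barrier, counted from the separated molecules, by 0.9 kcal/mol: the two values count as about the same; both barriers are in electronic energy in the gas phase. For the second, set against B3LYP-D3(BJ)/def2-SVP, M06-2X/6-311+G(d,p)//B3LYP-D3(BJ)/def2-SVP raises the barrier, counted from the separated molecules, by 6.1 kcal/mol; both barriers are in electronic energy in the gas phase.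

What lies at the far end of the path? The step ends with a -21.0 kcal/mol reaction energy in electronic energy between the minima at the two ends of the path at B3LYP-D3(BJ)/def2-SVP in the gas phase. The calculation adds a -26.4 kcal/mol reaction energy in electronic energy between the minima at the two ends of the path at ωB97M-V/def2-TZVP//B3LYP-D3(BJ)/def2-SVP in the gas phase.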